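`CC[C:1]#[N+:4][CH2-:5].C1CC1[N:9]=[CH2:7]`

An ethyl group sits on C1 and a cyclopropyl group sits on N9 in the step `CC[C:1]#[N+:4][CH2-:5].C1CC1[N:9]=[CH2:7]>>CC[C:1]1=[N:4][CH2:5][N:9](C2CC2)[CH2:7]1`. The step drawn here, read from left to right, is a 1,3-dipolar cycloaddition of a nitrile ylide to an imine.

The left side holds two molecules. One is the nitrile ylide `[CH2-:5][N+:4]#[C:1]CC`, whose reacting unit runs from C1 through N4 to C5. C1 bears the ethyl group and is triply bonded to N4. N4 carries a formal plus charge, and C5, a methylene end, carries a formal minus charge. The other molecule is the imine `[CH2:7]=[N:9]C1CC1`, in which C7 is a methylene end, double-bonded to N9.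

The right side holds one molecule, `CC[C:1]1=[N:4][CH2:5][N:9](C2CC2)[CH2:7]1`, and it has no formal charges. It is a five-membered ring with two nitrogens in it and a carbon-nitrogen double bond. Two bonds form. The new bond C1-C7 joins the ethyl-bearing carbon of the ylide to the methylene carbon of the imine. The new bond C5-N9 joins the methylene end of the ylide to the imine nitrogen, which now carries the cyclopropyl group as a ring amine nitrogen. C7-N9 drops to a single bond. The ylide's triple bond is drawn as the ring double bond on the product side, with the ethyl group on its carbon end.

Energies, geometries and harmonic frequencies alike come from B3LYP-D3(BJ)/def2-SVP, gas phase; each reaction energy is the difference between the separate, relaxed molecules of the two sides: what the product side has, less what the reactant side has; throughout this class two molecules become one; 298.15 K, every species an ideal gas at 1 atm. This step's reaction energy is -63.7 kcal/mol in electronic energy and -44.9 kcal/mol in free energy: a correction of +18.8 kcal/mol. Two molecules end as one, so free motion has turned into vibration: the entropy term alone comes to +14.6 kcal/mol; the remaining +4.2 kcal/mol of the correction comes from zero-point energy and thermal enthalpy. Over 22,021 computed steps of every class in which two molecules become one (up to 28 non-hydrogen atoms), the median correction is +18.1 kcal/mol, four in five from +16.1 kcal/mol to +19.7 kcal/mol; without a class to go by, the estimate is the electronic reaction energy plus 18.1 kcal/mol, give or take 2.0 kcal/mol. That count is mostly of cycloadditions, though, and a whole class of any kind can lie outside its margin, often at about 15 kcal/mol. Among 45 counted steps of this class the median correction is +19.3 kcal/mol; +18.7 kcal/mol to +20.1 kcal/mol holds four in five; this step's own correction lies inside that range. For a further step of the class: add 19.3 kcal/mol to its electronic reaction energy to obtain the one in free energy; margin 0.8 kcal/mol, that range's farthest reach from its median; such a margin covers the correction alone and says nothing of how accurate either reaction energy is. For this step the coarser estimate is -45.6 kcal/mol, the computed value -44.9 kcal/mol: 0.7 kcal/mol away, inside the coarser rule's margin of 2.0 kcal/mol. The class's rule yields -63.7 kcal/mol plus 19.3 kcal/mol, that is -44.4 kcal/mol, and leaves 0.5 kcal/mol to the computed -44.9 kcal/mol: inside the class's margin of 0.8 kcal/mol; here the class's rule comes nearer.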